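`CC(=O)/[CH:6]=[N+:2](/C)[O-:8].N#CC[CH:9]=[CH2:3]>>CC(=O)[C@@H:6]1[N:2](C)[O:8][CH2:3][C@@H:9]1CC#N`

`CC(=O)/[CH:6]=[N+:2](/C)[O-:8].CC(=O)O[CH:9]=[CH2:3]>>CC(=O)O[C@@H:9]1[C@H:6](C(C)=O)[N:2](C)[O:8][CH2:3]1`

The two reactions shown share their class: either one, taken from left to right as drawn, is a 1,3-dipolar cycloaddition of a nitrone to an alkene.

A cyanomethyl group on C9 in the cyanomethyl member, an acetoxy group on C9 in the acetoxy member: that is the one change between the two drawings. On the left-hand side of each reaction stand two separate molecules. One is the same nitrone in both members, with the double bond C6-N2, a positive charge on N2 and a negative charge on O8; C6 carries an acetyl group. The other is a terminal alkene with the double bond C9-C3, where C3 is the methylene end and C9 bears the varied group. On the right-hand side stands one molecule with a ring of five atoms: C6, C9, C3, O8 and N2. It has two bonds that the left-hand side lacks: C6-C9 forms and O8-C3 forms. C6-N2 drops to a single bond, C9-C3 drops to a single bond, and the two formal charges are gone. The varied group sits directly on C9, an atom whose bonds change, on both sides of the arrow. The cyanomethyl group joins C9 through its methylene carbon, and the acetoxy group joins C9 through its ester oxygen.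

Lower means further towards the negative; at 1.0 kcal/mol or less apart, two reaction energies are too close to call; structures are not part of the comparison: reactants and products are those optimised at B3LYP-D3(BJ)/def2-SVP for both levels; what is compared throughout is the electronic reaction energy in the gas phase; one definition serves both members: right-hand side less left-hand side, taken between the separate, relaxed molecules of the two sides.

At B3LYP/def2-SVP, -16.9 kcal/mol is computed as the reaction energy of the cyanomethyl member, -18.0 kcal/mol as that of the acetoxy member: a difference of 1.1 kcal/mol, and the acetoxy member lies lower.

For the reaction energy at B3LYP-D3(BJ)/def2-SVP the calculation returns -26.2 kcal/mol for the cyanomethyl member and -26.5 kcal/mol for the acetoxy member: too close to call, the difference being 0.3 kcal/mol.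

Subtracting the cyanomethyl member's reaction energy from the acetoxy member's gives the energy of a formal exchange: the acetoxy member's reaction forwards, the cyanomethyl member's backwards.

Between B3LYP/def2-SVP and B3LYP-D3(BJ)/def2-SVP the shifts in reaction energy are -9.3 kcal/mol for the cyanomethyl member, -8.5 kcal/mol for the acetoxy member; the difference was -1.1 kcal/mol and becomes -0.3 kcal/mol: a change of 0.8 kcal/mol.

The count for this class covers 286 pairs built from 353 reactions: one reaction energy shifts by 6.9 kcal/mol and a pair's difference by 0.7 kcal/mol (median sizes); in eight pairs out of ten the difference changes by 1.4 kcal/mol at most; a lower member can be named at B3LYP/def2-SVP in 188 pairs: at B3LYP-D3(BJ)/def2-SVP the same member is lower in 165, the other in 2, and the call is too close in 21; that count includes this pair.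

If a further pair from the class is to be judged, the difference at B3LYP/def2-SVP is kept as the estimate at B3LYP-D3(BJ)/def2-SVP, with 1.4 kcal/mol either way covering eight cases out of ten; the ranking is kept in 165 of 188 ranked pairs; single reaction energies are shifted at least twice as much, 6.9 kcal/mol against 0.7 kcal/mol in the median; agreement between the two settings is counted; the accuracy of either level is a separate matter.

Carried over unchanged, this pair's difference would be off by 0.8 kcal/mol, within the 1.4 kcal/mol allowed; at B3LYP/def2-SVP the lower reaction energy belongs to the acetoxy member; at B3LYP-D3(BJ)/def2-SVP the call is too close.

How often such an estimate holds was counted on some computed cases of the class; for further cases it may hold less often.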